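`CN(C)C(=O)[C@H:4]1[CH2:3][O:8][C:5]1=O>>CN(C)C(=O)[CH:4]=[CH2:3].O=[C:5]=[O:8]`

`O=[C:5]1[O:8][CH2:3][C@H:4]1c1ccccn1>>O=[C:5]=[O:8].c1ccc([CH:4]=[CH2:3])nc1`

The pair shown is made of two reactions of a single class: from left to right as drawn, a loss of carbon dioxide from a beta-lactone ([2+2] cycloreversion to an alkene) each time.

The single change between the two structures is the group on C4: a dimethylcarbamoyl group in the dimethylcarbamoyl member, a 2-pyridyl group in the 2-pyridyl member. The dimethylcarbamoyl group is a carbonyl carbon that carries a dimethylamino nitrogen, and C4 is bonded to that carbonyl carbon. The 2-pyridyl group is a six-membered ring with one nitrogen. Its bond to C4 starts from the ring carbon next to that nitrogen.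

On the left-hand side of each reaction stands one molecule, built on a four-membered lactone ring. The ring runs from C4 through C3, O8 and C5 back to C4, and C5 carries the carbonyl oxygen. On the right-hand side of each stand two molecules: carbon dioxide, which holds C5 and O8, and an alkene, which holds C3 and C4. The C4-C5 bond and the C3-O8 bond are gone. The C4-C3 bond rises to a double bond, and the O8-C5 bond rises to a double bond. In both members the varied group sits directly on C4, an atom whose bonds change: on a ring carbon on the left-hand side, on an alkene carbon on the right-hand side.

Right-hand side less left-hand side, taken between the separate, relaxed molecules of the two sides: that is either member's reaction energy; lower means further towards the negative; at 1.0 kcal/mol or less apart, two reaction energies are too close to call; the same structures, those optimised in the gas phase, are used in both media; the level B3LYP-D3(BJ)/def2-SVP and electronic energy are common to the four reaction energies.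

For the reaction energy in the gas phase the calculation returns -8.5 kcal/mol for the dimethylcarbamoyl member and -13.0 kcal/mol for the 2-pyridyl member, so that the 2-pyridyl member lies 4.5 kcal/mol lower.

Taken in a conductor-like polarizable continuum model of acetonitrile, the reaction energy is -7.7 kcal/mol in the dimethylcarbamoyl member's case and -11.4 kcal/mol in the 2-pyridyl member's, so that the 2-pyridyl member lies 3.7 kcal/mol lower.

The difference, the 2-pyridyl member's reaction energy less the dimethylcarbamoyl member's, is itself a reaction energy: that of a formal exchange, the 2-pyridyl member's reaction run forwards and the dimethylcarbamoyl member's run backwards.

As the medium changes, the dimethylcarbamoyl member's reaction energy shifts by +0.8 kcal/mol, the 2-pyridyl member's by +1.6 kcal/mol; the difference reads -4.5 kcal/mol in the gas phase and -3.7 kcal/mol in the conductor-like model of acetonitrile and so changes by 0.8 kcal/mol.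

From 106 reactions of this class 196 pairs were formed and counted: by size, reaction energies shift by 2.7 kcal/mol in the median and differences change by 0.6 kcal/mol; eight in ten differences change by no more than 1.0 kcal/mol; a lower member is named in the gas phase in 140 pairs; in the conductor-like model of acetonitrile that member stays lower in 120, gives way in none, and the call is too close in 20; that count includes this pair.

If a further pair from the class is to be judged, take the difference in the conductor-like model of acetonitrile to be its value in the gas phase: within 1.0 kcal/mol of that value eight times out of ten; in 120 of the 140 ranked pairs the lower member stays the same; one reaction energy alone shifts by 2.7 kcal/mol in the median, at least double the 0.6 kcal/mol of a difference; the 1.0 kcal/mol reflects how the differences scatter, not how accurate the continuum model is.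

Held against that rule, this pair's difference changes by 0.8 kcal/mol, within the rule's 1.0 kcal/mol; in the gas phase as in the conductor-like model of acetonitrile, the lower reaction energy belongs to the 2-pyridyl member.

How often such an estimate holds was counted on some computed cases of the class; for further cases it may hold less often.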